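Note to self, the groups at the reacting atoms, straight off the drawing: `C[C:6](=O)[O:5]/[C:1](C)=[CH:4]\[C:3](c1ccccc1F)=[O:7]>>C[C:6](=O)[O:7]/[C:3](c1ccccc1F)=[CH:4]\[C:1](C)=[O:5]`.

The step drawn here, read from left to right, is a 1,5-shift of an acyl group between the two oxygens of an enol ester of a 1,3-dicarbonyl compound.

The left-hand molecule has a three-carbon chain, C1, C4, C3. C1 bears a methyl group and O5, and it is doubly bonded to C4. C4 carries one hydrogen beyond its two chain neighbours. C3 is a ketone carbon: it has the double bond to O7 and bears a phenyl ring with fluorine at the ortho position. O5 is the ester oxygen, singly bonded to C1 on one side and to C6 on the other. C6 is the carbonyl carbon of an acetyl group, so it bears a methyl group and an unlabelled carbonyl oxygen that has no part in the bond changes. As drawn, O5 and C3 stand on the same side of the C1-C4 double bond.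

Now the changes. The acetyl group swaps oxygens: O7-C6 forms as a new bond, and O5-C6 breaks. Along the chain, C3-C4 rises to a double bond and C1-O5 rises to a double bond, while O7-C3 drops to a single bond and C4-C1 drops to a single bond. That makes one bond formed, one broken and four that change order. The two sides are isomers.

New in the product: O7 bears the acetyl group, C3 is the enol ester carbon and still holds the fluorinated phenyl ring, and C1 is a ketone carbon with its methyl group and O5 as carbonyl oxygen. As drawn, O7 and C1 stand on the same side of the C3-C4 double bond.

On geometries from B3LYP-D3(BJ)/def2-SVP throughout: electronic energies in the gas phase, with barriers from the reactant at its lowest located minimum.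

Between B3LYP-D3(BJ)/def2-SVP and B3LYP-D3(BJ)/def2-TZVP this step's barrier moves by -0.1 kcal/mol: from 12.1 kcal/mol to 12.0 kcal/mol.

Its class, 160 steps computed alike, has a median of -0.1 kcal/mol for that change, with eight of ten from -0.5 kcal/mol to +0.7 kcal/mol: this step lies inside that span.

Between B3LYP-D3(BJ)/def2-SVP and B3LYP-D3(BJ)/def2-TZVP the class's median move is small, -0.1 kcal/mol: on a next step of this class computed alike it is the allowance that counts: 0.8 kcal/mol around the barrier at B3LYP-D3(BJ)/def2-SVP with the median added, as in eight of ten or more of these steps.

For this step the sum is 12.0 kcal/mol and the barrier at B3LYP-D3(BJ)/def2-TZVP 12.0 kcal/mol: 0.0 kcal/mol apart, within the allowance.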